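`C[C:8](=[O:4])/[CH:5]=[C:6](/c1ccc(F)cc1)[CH3:3]`

The carbonyl carbon C8 carries a methyl group and the oxygen O4, and it is joined to the alkene carbon C5. At the far end of that double bond, C6 bears a fluorophenyl ring and the methyl carbon C3, which holds the hydrogen H3. The step as drawn is `C[C:8](=[O:4])/[CH:5]=[C:6](/c1ccc(F)cc1)[CH3:3]>>C/[C:8]([OH:4])=[CH:5]/[C:6](c1ccc(F)cc1)=[CH2:3]`. H3-O4 forms and H3-C3 breaks. C3-C6 rises to a double bond, C5-C8 rises to a double bond, C6-C5 drops to a single bond and C8-O4 drops to a single bond.

As drawn, from left to right, this step is a [1,5] sigmatropic shift of hydrogen from a methyl group, cis to the carbonyl group, to the oxygen of an enone or enal, giving a dienol.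

The forecaster reasoned that the hydrogen must pass through a partly broken carbon-hydrogen bond while the chain reorganises. It reasoned that turning the carbonyl group into the reacting arrangement would add to the climb from the lowest minimum. The forecaster expected the oxygen as acceptor and the aryl group on C6 to ease the shift somewhat. The forecaster argued that turning a ketone into its enol should cost energy. The forecaster expected the conjugated dienol to recover part of that cost, and it expected the ketone's lost conjugation to work against the product. The forecaster concluded that the step would remain endothermic.

How high is the climb? Unless something else is named, barriers are counted from the reactant at its lowest located minimum and given in electronic energy, in the gas phase, at ωB97M-V/def2-TZVP//B3LYP-D3(BJ)/def2-SVP. The calculation finds a barrier of 28.4 kcal/mol at ωB97M-V/def2-TZVP//B3LYP-D3(BJ)/def2-SVP in the gas phase, in electronic energy, above the reactant at its lowest located minimum. The blind forecast of 34.0 kcal/mol for the barrier in electronic energy above the reactant at its lowest located minimum at ωB97M-V/def2-TZVP//B3LYP-D3(BJ)/def2-SVP in the gas phase proved 5.6 kcal/mol too high.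

The same saddle point can be quoted in other kinds of energy. The zero-point correction gives a barrier of 25.7 kcal/mol at ωB97M-V/def2-TZVP//B3LYP-D3(BJ)/def2-SVP in the gas phase, in electronic energy with zero-point energy, above the reactant at its lowest located minimum. The thermal terms yield a barrier of 25.0 kcal/mol at ωB97M-V/def2-TZVP//B3LYP-D3(BJ)/def2-SVP in the gas phase, in enthalpy, above the reactant at its lowest located minimum. The free energy of activation is the difference in Gibbs free energy between the saddle point and the reactant, the quantity that enters the rate of a step through transition-state theory. The harmonic treatment of the modes gives a barrier of 26.8 kcal/mol at ωB97M-V/def2-TZVP//B3LYP-D3(BJ)/def2-SVP in the gas phase, in free energy (harmonic, 1 atm), above the reactant at its lowest located minimum. Changing the standard state gives a barrier of 26.8 kcal/mol at ωB97M-V/def2-TZVP//B3LYP-D3(BJ)/def2-SVP in the gas phase, in free energy (harmonic, 1 M), above the reactant at its lowest located minimum. The Grimme treatment of the low modes yields a barrier of 26.5 kcal/mol at ωB97M-V/def2-TZVP//B3LYP-D3(BJ)/def2-SVP in the gas phase, in free energy (low modes after Grimme, 1 atm), above the reactant at its lowest located minimum. Its counterpart for the other standard state is a barrier of 26.5 kcal/mol at ωB97M-V/def2-TZVP//B3LYP-D3(BJ)/def2-SVP in the gas phase, in free energy (low modes after Grimme, 1 M), above the reactant at its lowest located minimum.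

The functional and basis set can be varied as well, with the structures kept. On the geometries optimised at B3LYP-D3(BJ)/def2-SVP, the saddle point's and those of the minima on both sides, the barrier in electronic energy above the reactant at its lowest located minimum in the gas phase comes to 26.0 kcal/mol at B3LYP-D3(BJ)/def2-SVP, 28.3 kcal/mol at M06-2X/6-311+G(d,p), 30.7 kcal/mol at M06-2X/6-31G(d), 24.3 kcal/mol at PBE0-D3(BJ)/def2-SVP and 28.4 kcal/mol at ωB97M-V/def2-TZVP. Taken one at a time, in electronic energy in the gas phase, the change from B3LYP-D3(BJ)/def2-SVP to M06-2X/6-311+G(d,p)//B3LYP-D3(BJ)/def2-SVP raises the barrier, counted from the reactant at its lowest located minimum, by 2.3 kcal/mol. Next, in electronic energy in the gas phase, the change from B3LYP-D3(BJ)/def2-SVP to M06-2X/6-31G(d)//B3LYP-D3(BJ)/def2-SVP raises the barrier, counted from the reactant at its lowest located minimum, by 4.7 kcal/mol. The third comparison is this: in electronic energy in the gas phase, the change from B3LYP-D3(BJ)/def2-SVP to PBE0-D3(BJ)/def2-SVP//B3LYP-D3(BJ)/def2-SVP lowers the barrier, counted from the reactant at its lowest located minimum, by 1.7 kcal/mol.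

Continuum solvent comes last. Going from the gas phase to a conductor-like polarizable continuum model of acetonitrile at B3LYP-D3(BJ)/def2-SVP, in electronic energy, raises the barrier, counted from the reactant at its lowest located minimum, by 1.4 kcal/mol; going from the gas phase to the SMD (solvation model based on density) continuum model of acetonitrile at B3LYP-D3(BJ)/def2-SVP, in electronic energy, raises the barrier, counted from the reactant at its lowest located minimum, by 1.3 kcal/mol. For the second solvent, going from the gas phase to a conductor-like polarizable continuum model of toluene at B3LYP-D3(BJ)/def2-SVP, in electronic energy, moves the barrier, counted from the reactant at its lowest located minimum, by 0.7 kcal/mol: the two values count as about the same. With the second model of that solvent, going from the gas phase to the SMD (solvation model based on density) continuum model of toluene at B3LYP-D3(BJ)/def2-SVP, in electronic energy, moves the barrier, counted from the reactant at its lowest located minimum, by 0.7 kcal/mol: the two values count as about the same.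

The step ends at the dienol `C=C(/C=C(/C)O)c1ccc(F)cc1`. The path has a reaction energy of 8.9 kcal/mol at ωB97M-V/def2-TZVP//B3LYP-D3(BJ)/def2-SVP in the gas phase, in electronic energy, between the minima at the two ends of the path. The optimisation level gives a reaction energy of 10.5 kcal/mol at B3LYP-D3(BJ)/def2-SVP in the gas phase, in electronic energy, between the minima at the two ends of the path. The step has a reaction energy of 9.1 kcal/mol at ωB97M-V/def2-TZVP//B3LYP-D3(BJ)/def2-SVP in the gas phase, in electronic energy, between the reactant and the product, each at its lowest located minimum. The blind forecast of 12.0 kcal/mol for the reaction energy in electronic energy between the reactant and the product, each at its lowest located minimum at ωB97M-V/def2-TZVP//B3LYP-D3(BJ)/def2-SVP in the gas phase proved 2.9 kcal/mol too high.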